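Cyclopropyl member: `CC(C)/[CH:4]=[S+:1]/[O-:8].C1CC1[CH:2]=[CH2:7]>>CC(C)[C@@H:4]1[S:1][O:8][C@H:2](C2CC2)[CH2:7]1`

Propyl member: `CC(C)/[CH:4]=[S+:1]/[O-:8].CCC[CH:2]=[CH2:7]>>CCC[C@@H:2]1[O:8][S:1][C@H:4](C(C)C)[CH2:7]1`

Read from left to right, both reactions drawn here are of one class: each is a 1,3-dipolar cycloaddition of a sulfine (a thiocarbonyl oxide) to an alkene.

Same in both: the sulfine `CC(C)/[CH:4]=[S+:1]/[O-:8]`. Its C4 carries an isopropyl group and one hydrogen and is double-bonded to S1, which holds the formal plus charge; O8 sits on S1 with the formal minus charge. The chain C4, S1, O8 is the dipole. The partner in each case is an alkene with the double bond C7-C2: C7 is the bare methylene end, and C2 carries one hydrogen and the substituent. The bond changes are shared as well. Two new bonds form: C4-C7 closes onto the methylene end, and O8-C2 closes onto the substituted alkene carbon. C4-S1 drops to a single bond, and C7-C2 drops to a single bond. No bond breaks as drawn. The one change is the group on C2: the cyclopropyl member has a three-membered carbon ring attached there through one ring carbon, in `[CH2:7]=[CH:2]C1CC1`, and the propyl member has an open three-carbon chain, in `[CH2:7]=[CH:2]CCC`. This group sits directly on an atom that gains a bond. Each product is a saturated ring of five atoms, running S1, O8, C2, C7, C4, with S1 neutral, the isopropyl group on C4 and the varied group on C2: `CC(C)[C@H]1C[C@@H](C2CC2)OS1` for the cyclopropyl member, `CCC[C@H]1C[C@@H](C(C)C)SO1` for the propyl member.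

Both levels are asked on one set of geometries, optimised at B3LYP-D3(BJ)/def2-SVP; both members' barriers are counted from the separated molecules; the kind of energy and the medium stay the same throughout: electronic energy, in the gas phase; which barrier is the lower is said only for gaps over 1.0 kcal/mol. The members are compared by their endo transition states, and the exo ones are left out.

For the cyclopropyl member the barrier at M06-2X/def2-TZVP is 19.5 kcal/mol, for the propyl member it is 17.0 kcal/mol: the propyl member has the lower one, by 2.5 kcal/mol.

The barriers at ωB97M-V/def2-TZVP are 20.1 kcal/mol for the cyclopropyl member and 17.3 kcal/mol for the propyl member: the two lie 2.8 kcal/mol apart, and the propyl member has the lower barrier.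

Set against M06-2X/def2-TZVP, ωB97M-V/def2-TZVP moves the cyclopropyl member's barrier by +0.6 kcal/mol and the propyl member's by +0.3 kcal/mol; with its sign, as the propyl member's barrier less the cyclopropyl member's, the gap reads -2.5 kcal/mol and then -2.8 kcal/mol: a move of 0.3 kcal/mol.

Taking the counted pairs of the class together, 481 pairs of 378 reactions, 0.3 kcal/mol is the median size of a barrier's move and 0.2 kcal/mol that of a gap's; eight of ten gaps move by 0.4 kcal/mol or less; among the 337 pairs with a called gap at M06-2X/def2-TZVP the order is the same at ωB97M-V/def2-TZVP for 320, the other way round for none and too close to call for 17; this pair is among those counted.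

Should a further pair of this class come up, the gap at M06-2X/def2-TZVP stands for the gap at ωB97M-V/def2-TZVP, give or take 0.4 kcal/mol in eight cases of ten; a single barrier moves further, though by less than twice as much: 0.3 kcal/mol in the median against 0.2 kcal/mol; these numbers leave aside how near either level comes to the truth.

This pair's gap moves by 0.3 kcal/mol, within the 0.4 kcal/mol that eight of ten keep; and the order stands: the lower barrier is the propyl member's at M06-2X/def2-TZVP and at ωB97M-V/def2-TZVP.

How often such an estimate holds was counted on some computed cases of the class; for further cases it may hold less often.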